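How high is the barrier for this ring to lose carbon monoxide, and which number should I quote?

Read the drawing before anything else: `C[N:1]1[C:3](=[O:6])[C:7](=[O:4])[C:5]([N+](=O)[O-])=[C:9]1C(F)(F)F>>C/[N:1]=[C:9](\C(F)(F)F)[C:5]([N+](=O)[O-])=[C:7]=[O:4].[C-:3]#[O+:6]`. N1 carries a methyl group, C9 carries the trifluoromethyl group and C5 carries the nitro group. C3 and C7 are neighbouring carbonyl carbons, C3 bearing O6 and C7 bearing O4, and C3 is also bonded to N1. The ring is five-membered. Two bonds break, N1-C3 and C3-C7, so C3 leaves the ring with O6. On the right side, N1-C9 rises to a double bond, C7-C5 rises to a double bond and C3-O6 rises to a triple bond, while C5-C9 drops to a single bond.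

The step drawn here, read from left to right, is a loss of carbon monoxide from a pyrrole-2,3-dione to an imidoylketene.

The forecaster reasoned that the stability of carbon monoxide and the conjugation gained along the open chain would pull the step forward. The forecaster judged that the lost amide-type bond would pull the other way. The nitro group should ease the transition state, and the trifluoromethyl group should make N1-C3 easier to cleave. The forecaster expected both bonds to break largely in concert, and it guessed the barrier from that picture. The products should end above the reactant in electronic energy, with the lost amide bond outweighing the conjugation gained and the carbon monoxide formed.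

One saddle point can carry several correct numbers, so we take them one at a time. What follows is electronic energy at ωB97M-V/def2-TZVP on geometries from B3LYP-D3(BJ)/def2-SVP in the gas phase, with each barrier counted from the reactant at its lowest located minimum, wherever nothing else is named. The climb to the saddle point comes out as a barrier of 39.2 kcal/mol above the reactant at its lowest located minimum, in electronic energy at ωB97M-V/def2-TZVP//B3LYP-D3(BJ)/def2-SVP in the gas phase. On that height: the blind forecast of 33.0 kcal/mol for the barrier in electronic energy above the reactant at its lowest located minimum at ωB97M-V/def2-TZVP//B3LYP-D3(BJ)/def2-SVP in the gas phase proved 6.2 kcal/mol too low.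

Now change the kind of energy. With zero-point energy included, the saddle point shows a barrier of 36.0 kcal/mol above the reactant at its lowest located minimum, in electronic energy with zero-point energy at ωB97M-V/def2-TZVP//B3LYP-D3(BJ)/def2-SVP in the gas phase. In enthalpy we have a barrier of 36.6 kcal/mol above the reactant at its lowest located minimum, in enthalpy at ωB97M-V/def2-TZVP//B3LYP-D3(BJ)/def2-SVP in the gas phase. The free energy of activation is the difference in Gibbs free energy between the saddle point and the reactant minimum. The harmonic treatment yields a barrier of 35.3 kcal/mol above the reactant at its lowest located minimum, in free energy (harmonic, 1 atm) at ωB97M-V/def2-TZVP//B3LYP-D3(BJ)/def2-SVP in the gas phase. Treating the low modes separately yields a barrier of 35.4 kcal/mol above the reactant at its lowest located minimum, in free energy (low modes after Grimme, 1 atm) at ωB97M-V/def2-TZVP//B3LYP-D3(BJ)/def2-SVP in the gas phase. Changing the standard state brings a barrier of 35.3 kcal/mol above the reactant at its lowest located minimum, in free energy (harmonic, 1 M) at ωB97M-V/def2-TZVP//B3LYP-D3(BJ)/def2-SVP in the gas phase. With both changes in place we reach a barrier of 35.4 kcal/mol above the reactant at its lowest located minimum, in free energy (low modes after Grimme, 1 M) at ωB97M-V/def2-TZVP//B3LYP-D3(BJ)/def2-SVP in the gas phase.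

Next, hold the geometries still and vary the method. Keeping the structures of the saddle point and of the minima on both sides as B3LYP-D3(BJ)/def2-SVP gave them, the barrier in electronic energy above the reactant at its lowest located minimum in the gas phase is 41.8 kcal/mol at B3LYP-D3(BJ)/def2-SVP, 49.2 kcal/mol at PBE0-D3(BJ)/def2-SVP, 43.2 kcal/mol at ωB97X-D/6-311+G(d,p) and 39.2 kcal/mol at ωB97M-V/def2-TZVP. Set against the geometry's own level, from B3LYP-D3(BJ)/def2-SVP to PBE0-D3(BJ)/def2-SVP//B3LYP-D3(BJ)/def2-SVP the barrier, counted from the reactant at its lowest located minimum, rises by 7.4 kcal/mol; both barriers are in electronic energy in the gas phase. In the same comparison, from B3LYP-D3(BJ)/def2-SVP to ωB97X-D/6-311+G(d,p)//B3LYP-D3(BJ)/def2-SVP the barrier, counted from the reactant at its lowest located minimum, rises by 1.4 kcal/mol; both barriers are in electronic energy in the gas phase.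

Solvent comes last. Start with the polar medium: going from the gas phase to a conductor-like polarizable continuum model of acetonitrile at B3LYP-D3(BJ)/def2-SVP, in electronic energy, raises the barrier, counted from the reactant at its lowest located minimum, by 3.2 kcal/mol, and going from the gas phase to the SMD (solvation model based on density) continuum model of acetonitrile at B3LYP-D3(BJ)/def2-SVP, in electronic energy, raises the barrier, counted from the reactant at its lowest located minimum, by 5.1 kcal/mol. Now the other medium: going from the gas phase to a conductor-like polarizable continuum model of toluene at B3LYP-D3(BJ)/def2-SVP, in electronic energy, raises the barrier, counted from the reactant at its lowest located minimum, by 1.8 kcal/mol, and going from the gas phase to the SMD (solvation model based on density) continuum model of toluene at B3LYP-D3(BJ)/def2-SVP, in electronic energy, raises the barrier, counted from the reactant at its lowest located minimum, by 3.4 kcal/mol.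

Where does the step lead? The path ends with a reaction energy of 21.7 kcal/mol between the minima at the two ends of the path, in electronic energy at ωB97M-V/def2-TZVP//B3LYP-D3(BJ)/def2-SVP in the gas phase. The geometry's method has a reaction energy of 31.0 kcal/mol between the minima at the two ends of the path, in electronic energy at B3LYP-D3(BJ)/def2-SVP in the gas phase. Separation brings a reaction energy of 23.8 kcal/mol between the separate, relaxed molecules of the two sides, in electronic energy at ωB97M-V/def2-TZVP//B3LYP-D3(BJ)/def2-SVP in the gas phase. The blind forecast of 7.0 kcal/mol for the reaction energy in electronic energy between the separate, relaxed molecules of the two sides at ωB97M-V/def2-TZVP//B3LYP-D3(BJ)/def2-SVP in the gas phase proved 16.8 kcal/mol too low.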